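`CCC[C:4](/[CH:3]=[C:1](/C)[O:9][C:8](C)=O)=[N:7]\C`

N7-C8 has to be made and O9-C8 has to be broken in `CCC[C:4](/[CH:3]=[C:1](/C)[O:9][C:8](C)=O)=[N:7]\C>>CCC/[C:4](=[CH:3]/[C:1](C)=[O:9])[N:7](C)[C:8](C)=O`. The step drawn here, read from left to right, is a 1,5-shift of an acyl group from oxygen to nitrogen. The reactant is an enol acetate: C1 carries a methyl group and O9, and O9 is joined to C8, the carbonyl carbon of the acetyl group, which bears its own methyl group and carbonyl oxygen. C1 is doubly bonded to C3, a carbon with one hydrogen, and C3 is joined to C4. C4 is an imine carbon with a propyl group, doubly bonded to N7, and N7 carries a methyl group. The product is an enaminone in which N7 is an amide nitrogen, bonded to C4, its methyl group and C8, and O9 is a ketone oxygen on C1. Between the two drawings, C1-O9 rises to a double bond and C3-C1 drops to a single bond. C4-C3 rises to a double bond and N7-C4 drops to a single bond. A solvent model enters by single points alone, on the geometries optimised in the gas phase; each barrier stands above the reactant at its lowest located minimum; the barriers told here are electronic energies, all at B3LYP-D3(BJ)/def2-SVP. From the gas phase to a conductor-like polarizable continuum model of acetonitrile this step's barrier goes from 5.9 kcal/mol to 3.6 kcal/mol, a shift of -2.3 kcal/mol with the change of medium. Looking at all 155 counted steps of this class, the same change of medium shifts the barrier by -1.8 kcal/mol in the median, and by -2.9 kcal/mol to -0.5 kcal/mol in eight of ten; this step belongs to those counted and lies within that span. For a further step that belongs to this class, take 1.8 kcal/mol off its barrier in the gas phase to estimate the one in the conductor-like model of acetonitrile; that estimate has a margin of 1.3 kcal/mol, the span's greatest distance from the median; no error of a continuum model is in that margin, only the spread of the shift; the margin of this class is larger than half of its median shift (1.3 kcal/mol against 1.8 kcal/mol): in eight of ten counted steps the barrier shifts the same way, by -2.9 kcal/mol at one end and -0.5 kcal/mol at the other. This step's barrier by the rule is 5.9 kcal/mol less 1.8 kcal/mol, which is 4.1 kcal/mol; the barrier computed in the conductor-like model of acetonitrile is 3.6 kcal/mol, a distance of 0.5 kcal/mol, inside the margin; with nothing taken off the gap would be 2.3 kcal/mol.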